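A: Here is the molecule, `N[C:7](=O)[CH2:4][NH:6][CH2:3]C(=O)O`. The forecaster thought at once of a fragmentation in which H3 leaves C3 for the amide carbon C7. As drawn, C3-H3 breaks, C7-H3 forms and C4-C7 breaks, giving `C=[NH+]/C=C(\[O-])O` and `NC=O`.

B: What did it make of the path of the hydrogen?

A: The forecaster pictured a cyclic arrangement of H3, C3, N6, C4 and C7. It reasoned that such a tight loop would be an awkward geometry for passing a hydrogen along. It also reasoned that C7 should be a poor place for a hydrogen to land, because the amino group of the amide was thought to feed electron density into that carbon. Both points, in the forecaster's view, should push the barrier up.

B: And the fragment that keeps the nitrogen?

A: The forecaster argued that the lone pair on N6 could help as the bond to C7 loosens, and that the acid group on C3 could take up negative charge. It judged that a product with separated charges would be costly to make when no solvent surrounds it. From this the forecaster concluded that the saddle point should lie close to the products. It therefore expected the bond from C3 to H3 to be stretched a good way and the new bond from C7 to H3 to be fairly well made.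

B: Then let us take the geometry, starting with the hydrogen's new partner.

A: The optimised saddle point has a C7-H3 distance of 1.32 Å at the transition state, against a C7-H3 distance of 1.12 Å at the product end of the path. On that distance, the blind forecast of 1.32 Å for C7-H3 at the transition state came out exactly right, which counts as a hit.

B: What about the bond that the hydrogen gives up?

A: It starts from a C3-H3 distance of 1.11 Å at the reactant end of the path, and the calculation finds a C3-H3 distance of 1.55 Å at the transition state. The forecast of 1.48 Å for C3-H3 came out 0.07 Å too short, which counts as a hit.

B: The carbon-carbon bond is still open.

A: For that one the computed structures show a C4-C7 distance of 1.54 Å at the reactant end of the path and a C4-C7 distance of 2.04 Å at the transition state.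

B: Lengths are one measure. How far have the bonds come in terms of bond order?

A: A word on the terms: by bond order is meant the Wiberg bond order in the IAO basis, by charge the IAO charge, at B3LYP-D3(BJ)/def2-SVP. At the saddle point there is a bond order of 0.54 for C7-H3 at the transition state, and the bond order of C4-C7 at the transition state, 0.43, is larger than that of C3-H3, 0.34. The bond between C4 and N6 shows a bond order of 1.26 for C4-N6 at the transition state.

B: Put as shares of the whole change?

A: C7-H3 has made 61% of its change in bond order, C4-C7 has made 54% of its change in bond order, and C3-H3 has made 63% of its change in bond order. Over the set, the three forming and breaking bonds have made 59% of their change in bond order on average, with a synchronicity of 0.95 at the transition state. Also, along the path the bonds change in one stage.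

B: Where does that place the saddle point on the way from reactant to products?

A: On its position, the blind forecast that the transition state would be late does not hold: this is a central transition state.

B: Does the carbon that receives the hydrogen change in charge?

A: The analysis has C7 with a charge of 0.41 e at the reactant end of the path and C7 with a charge of 0.30 e at the transition state. The hydrogen itself appears as H3 with a charge of 0.12 e at the reactant end of the path and H3 with a charge of 0.09 e at the transition state.

B: Now the energies. What is the convention?

A: Throughout, energies are given in electronic energy at ωB97M-V/def2-TZVP//B3LYP-D3(BJ)/def2-SVP in the gas phase, unless something else is named, and a barrier is counted from the minimum at the reactant end of the path. The two ends of the path are separated by a reaction energy in electronic energy between the minima at the two ends of the path at ωB97M-V/def2-TZVP//B3LYP-D3(BJ)/def2-SVP in the gas phase that comes to 35.3 kcal/mol.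

B: How high is the climb?

A: The computed profile has a barrier of 67.8 kcal/mol in electronic energy above the minimum at the reactant end of the path at ωB97M-V/def2-TZVP//B3LYP-D3(BJ)/def2-SVP in the gas phase. Against this number, the blind forecast of 62.0 kcal/mol for the barrier in electronic energy above the minimum at the reactant end of the path at ωB97M-V/def2-TZVP//B3LYP-D3(BJ)/def2-SVP in the gas phase came out 5.8 kcal/mol too low.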